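What can be read off the drawings before any energy is asked for? In `Br[c:6]1o[cH:4][cH:9][cH:1]1` a bromine sits on C6, next to the ring oxygen, while C4 on the other side of that oxygen bears only hydrogen. In `CC(=O)/[CH:8]=[CH:2]/Cl` the acetyl group stands on C8 and the chlorine on C2. To reach `CC(=O)[C@@H:8]1[C@:6]2(Br)O[C@@H:4]([CH:9]=[CH:1]2)[C@H:2]1Cl`, C6-C8 forms and C4-C2 forms. The reacting atoms make a ring of six atoms at the transition state, which is exo with the enone s-cis.

How high should the climb be? The forecaster reasoned that the furan would have to give up the special stabilisation of its ring. It thought that the acetyl group should make the alkene a good partner, and that the chlorine would help little. It expected the bromine to weaken the furan somewhat as a donor. The forecaster concluded that the product should lie only moderately below the reactants.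

Which number is meant by the barrier has to be fixed before one is quoted: unless something else is named, an energy here is an electronic energy at ωB97M-V/def2-TZVP on geometries from B3LYP-D3(BJ)/def2-SVP in the gas phase, and a barrier is counted from the separated molecules. For this saddle point the calculation finds a barrier of 20.2 kcal/mol in electronic energy above the separated molecules at ωB97M-V/def2-TZVP//B3LYP-D3(BJ)/def2-SVP in the gas phase. On the height of the climb: the blind forecast of 24.0 kcal/mol for the barrier in electronic energy above the separated molecules at ωB97M-V/def2-TZVP//B3LYP-D3(BJ)/def2-SVP in the gas phase was 3.8 kcal/mol too high. What lies at the far end? The product side comes with a reaction energy in electronic energy between the separate, relaxed molecules of the two sides at ωB97M-V/def2-TZVP//B3LYP-D3(BJ)/def2-SVP in the gas phase that comes to -15.8 kcal/mol. The blind forecast of -12.0 kcal/mol for the reaction energy in electronic energy between the separate, relaxed molecules of the two sides at ωB97M-V/def2-TZVP//B3LYP-D3(BJ)/def2-SVP in the gas phase was 3.8 kcal/mol too high.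

What becomes of the same saddle point in another kind of energy? With vibrations included, going from electronic energy to electronic energy with zero-point energy at B3LYP-D3(BJ)/def2-SVP in the gas phase moves the barrier, counted from the separated molecules, by 1.0 kcal/mol, which counts as about the same. As for heat content, going from electronic energy to enthalpy at B3LYP-D3(BJ)/def2-SVP in the gas phase moves the barrier, counted from the separated molecules, by 0.5 kcal/mol, which counts as about the same. The free energy of activation is the difference in free energy between the transition state and the chosen starting point, the quantity that enters a rate expression. Computed in the harmonic way, the step has a barrier of 34.7 kcal/mol in free energy (harmonic, 1 atm) above the separated molecules at ωB97M-V/def2-TZVP//B3LYP-D3(BJ)/def2-SVP in the gas phase. Changing the standard state leaves a barrier of 32.8 kcal/mol in free energy (harmonic, 1 M) above the separated molecules at ωB97M-V/def2-TZVP//B3LYP-D3(BJ)/def2-SVP in the gas phase. Treating the low modes after Grimme yields a barrier of 33.5 kcal/mol in free energy (low modes after Grimme, 1 M) above the separated molecules at ωB97M-V/def2-TZVP//B3LYP-D3(BJ)/def2-SVP in the gas phase.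

From where else can one count? The two partners form a complex, and from it the optimised structures give a barrier of 24.9 kcal/mol in electronic energy above the complex of the two partners at ωB97M-V/def2-TZVP//B3LYP-D3(BJ)/def2-SVP in the gas phase. In free energy the same zero gives a barrier of 29.2 kcal/mol in free energy (harmonic, 1 M) above the complex of the two partners at ωB97M-V/def2-TZVP//B3LYP-D3(BJ)/def2-SVP in the gas phase.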